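A: First look at the step: `CC(C)(C)[S@@:1](=[O:4])[S:2][CH2:3]C1OCCO1>>CC(C)(C)[S:1][OH:4].C1COC([CH:3]=[S:2])O1`. The forecaster thought of O4 as an internal base.

B: A base toward what? Read me the structures before the reasoning.

A: On the left, S1 carries the tert-butyl group, O4 and S2. S2 is joined to C3, and C3 carries H3 and a five-membered ring of three carbons and two oxygens. On the right stand two molecules: the former H3 sits on O4 in one, and C3 is doubly bonded to S2 in the other. The step drawn here, read from left to right, is a syn elimination of a thiosulfinate over five centres, giving a thiocarbonyl compound and a sulfenic acid.

B: Which bonds change?

A: H3-O4 forms, while H3-C3 and S2-S1 break. C3-S2 rises to a double bond and S1-O4 drops to a single bond. H3, O4, S1, S2 and C3 make up the ring of five atoms at the transition state.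

B: Now the reasoning. What would set the height of the barrier?

A: The forecaster pictured O4 pulling H3 off C3. It reasoned that O4 would be a reasonably good proton acceptor. The forecaster judged the sulfur-sulfur bond weak, so stretching it should cost little. It expected the two ring oxygens to steady the forming double bond (probably a mistake, since a saturated carbon keeps them out of conjugation with it) and to lower the barrier somewhat. The forecaster inferred a figure for the barrier from these points.

B: And the shape of the transition state?

A: The forecaster expected the carbon-hydrogen bond to be roughly halfway broken. It expected the sulfur-sulfur bond to be stretched well past its normal length. The forecaster concluded that the transition state would be central, with the hydrogen transfer about halfway done and the new pi bond only partly formed.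

B: Then to the calculation. How high is the climb?

A: The setting, unless another is named: electronic energy, ωB97M-V/def2-TZVP//B3LYP-D3(BJ)/def2-SVP, the gas phase, with a barrier measured from the reactant at its lowest located minimum. One set of structures, the saddle point and the minima on both sides as optimised at B3LYP-D3(BJ)/def2-SVP, gives a barrier in electronic energy above the reactant at its lowest located minimum in the gas phase of 20.0 kcal/mol at B3LYP-D3(BJ)/def2-SVP, 20.9 kcal/mol at B3LYP/6-31G(d), 27.1 kcal/mol at M06-2X/def2-TZVP, 27.5 kcal/mol at ωB97X-D/def2-TZVP and 28.4 kcal/mol at ωB97M-V/def2-TZVP. The blind forecast of 27.0 kcal/mol for the barrier in electronic energy above the reactant at its lowest located minimum at ωB97M-V/def2-TZVP//B3LYP-D3(BJ)/def2-SVP in the gas phase was 1.4 kcal/mol too low, which counts as a hit.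

B: What lies at the far end of the path?

A: Between the two sides the calculation places a reaction energy of 26.6 kcal/mol in electronic energy between the separate, relaxed molecules of the two sides at ωB97M-V/def2-TZVP//B3LYP-D3(BJ)/def2-SVP in the gas phase.

B: Does a polar continuum move the barrier?

A: The barrier, counted from the reactant at its lowest located minimum, moves by 0.5 kcal/mol on the way from the gas phase into a conductor-like polarizable continuum model of acetonitrile, at B3LYP-D3(BJ)/def2-SVP, in electronic energy: the two values count as about the same. With the other model, the barrier, counted from the reactant at its lowest located minimum, falls by 1.2 kcal/mol on the way from the gas phase into the SMD (solvation model based on density) continuum model of acetonitrile, at B3LYP-D3(BJ)/def2-SVP, in electronic energy.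

B: Take the geometry next. What happens to the hydrogen as it leaves carbon?

A: The optimised structures have H3-C3 measuring 1.11 Å at the reactant end of the path, then H3-C3 measuring 1.43 Å at the transition state. The forecast of 1.35 Å for H3-C3 was 0.08 Å too short, which counts as a hit.

B: And on the receiving side?

A: The hydrogen arrives with H3-O4 measuring 1.18 Å, and the path ends with H3-O4 measuring 0.98 Å at the product end of the path.

B: What about the bond between the two sulfurs?

A: Computed geometries give S2-S1 measuring 2.24 Å at the reactant end of the path, then S2-S1 measuring 2.55 Å at the transition state. The forecast of 2.60 Å for S2-S1 was 0.05 Å too long, which counts as a hit.

B: Lengths alone leave the electrons out. How does charge move among the atoms of the ring?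

A: Charges are IAO charges and bond orders are Wiberg bond orders in the IAO basis, at B3LYP-D3(BJ)/def2-SVP. S1 carries 0.90 e on S1 at the reactant end of the path, then 0.64 e on S1 at the transition state. O4 carries -0.79 e on O4 at the reactant end of the path, then -0.64 e on O4 at the transition state. For the migrating atom, the values are 0.17 e on H3 at the reactant end of the path, then 0.26 e on H3 at the transition state.

B: What are the bond orders at the saddle point?

A: In the calculation, the three bonds in play have an H3-O4 bond order of 0.50, an H3-C3 bond order of 0.38 and an S2-S1 bond order of 0.44. The two remaining bonds of the ring have a C3-S2 bond order of 1.37 and an S1-O4 bond order of 1.09.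

B: How far has each bond come along its own change?

A: H3-O4 has made 62% of its change in bond order. Next, H3-C3 has made 57% of its change in bond order. For the sulfur pair, S2-S1 has made 46% of its change in bond order. At the transition state, H3-O4 and H3-C3 are about equally far along. At the transition state, H3-O4 is further along than S2-S1. The three forming and breaking bonds have made 55% of their change in bond order on average at the transition state. The blind forecast that the transition state would be central holds: this is a central transition state.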